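Which bonds have to be made and broken in `COc1cccc(/[N:8]=[CH:9]/[O:4][c:5]2ccccc2)c1>>COc1cccc([N:8]([CH:9]=[O:4])[c:5]2ccccc2)c1`? As drawn, from left to right, this step is a Chapman rearrangement. Take the labels in turn: C5-N8 forms and C5-O4 breaks, and these are the two bonds that you make and break. What does the reactant hold at those atoms? Start at C9, in the middle of the chain that links the two rings. This carbon bears one hydrogen, a double bond to N8 and a single bond to O4. O4 carries a plain phenyl ring, attached through its ring carbon C5, and that ring has no other substituent. N8 carries the other ring, and on that ring a methoxy group stands meta to N8. Read along the chain and you meet C5, O4, C9 and N8 in that sequence: in the reactant, O4 and C9 separate C5 from N8, and the new bond joins these two end atoms directly. What becomes of the two bonds at C9? O4-C9 rises to a double bond, and C9-N8 drops to a single bond. What do you have in the product? It is a formamide: N8 now bears three carbons, namely C5 of the phenyl ring, the ring carbon of the methoxy-bearing ring, and C9, while C9 keeps its hydrogen and now bears a double bond to O4. Reactant and product are neutral isomers, and the methoxy group stays on its ring throughout. Electronic energies in the gas phase, barriers from the reactant at its lowest located minimum; both levels on geometries from B3LYP-D3(BJ)/def2-SVP. This step's barrier reads 44.1 kcal/mol at B3LYP-D3(BJ)/def2-SVP and 42.5 kcal/mol at B3LYP-D3(BJ)/def2-TZVP, a move by -1.6 kcal/mol. For that change the class's median is -0.5 kcal/mol over 102 steps computed alike; eight of ten lie between -1.8 kcal/mol and +0.1 kcal/mol; this step lies inside that span. The class's median move, -0.5 kcal/mol, is small: what counts on a next step of this class computed alike is the allowance: the barrier at B3LYP-D3(BJ)/def2-SVP with the median added came within 1.3 kcal/mol of the barrier at B3LYP-D3(BJ)/def2-TZVP in eight of ten or more of these steps. For this step the sum is 43.6 kcal/mol and the barrier at B3LYP-D3(BJ)/def2-TZVP 42.5 kcal/mol: 1.1 kcal/mol apart, within the allowance.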